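The step is drawn as `CC[S:3][O:5][CH2:2][C:7]#[C:4]COC>>CC[S@@:3](=[O:5])[C:4](COC)=[C:7]=[CH2:2]`. On the left, S3 carries an ethyl group and is bonded to O5; O5 is bonded to the methylene carbon C2; C2 is attached to C7 of a triple bond, whose other carbon, C4, bears the methoxymethyl group. On the right, S3 keeps its ethyl group, holds O5 by a double bond and is bonded to C4, while C4, C7 and C2 make up an allene with C2 as its terminal methylene.

The step drawn here, read from left to right, is a [2,3]-sigmatropic rearrangement of a propargylic sulfenate to an allenyl sulfoxide.

Reading the two sides against each other, C4-S3 forms and C2-O5 breaks. S3, O5, C2, C7 and C4 stand in a row in the reactant, and the new bond joins the two ends of that row. Other bonds differ as drawn too: O5-S3 rises to a double bond, C7-C2 rises to a double bond, and C4-C7, triple on the left, is double on the right.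

How high is the saddle point between these two structures? How far does that figure move when the same geometries are taken to other levels? And where does the product lie in energy against the reactant?

One saddle point can be quoted as several numbers, all correct. The convention of this discussion therefore needs stating. Throughout, unless something else is named, barriers are counted from the reactant at its lowest located minimum and given in electronic energy, in the gas phase, at ωB97M-V/def2-TZVP//B3LYP-D3(BJ)/def2-SVP. On that convention, the step faces a barrier that comes to 19.5 kcal/mol above the reactant at its lowest located minimum, in electronic energy at ωB97M-V/def2-TZVP//B3LYP-D3(BJ)/def2-SVP in the gas phase.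

The geometries can stay fixed while the energy is evaluated anew. Level after level on the same structures (the saddle point and the minima on both sides, from B3LYP-D3(BJ)/def2-SVP), the barrier in electronic energy above the reactant at its lowest located minimum in the gas phase reads 20.1 kcal/mol at B3LYP-D3(BJ)/def2-SVP, 24.8 kcal/mol at ωB97X-D/def2-SVP, 19.7 kcal/mol at ωB97X-D/def2-TZVP and 19.5 kcal/mol at ωB97M-V/def2-TZVP. Each value can then be read against the level of the geometries themselves. In electronic energy in the gas phase, the change from B3LYP-D3(BJ)/def2-SVP to ωB97X-D/def2-SVP//B3LYP-D3(BJ)/def2-SVP raises the barrier, counted from the reactant at its lowest located minimum, by 4.7 kcal/mol. The next comparison has the same reference: in electronic energy in the gas phase, the change from B3LYP-D3(BJ)/def2-SVP to ωB97X-D/def2-TZVP//B3LYP-D3(BJ)/def2-SVP moves the barrier, counted from the reactant at its lowest located minimum, by 0.4 kcal/mol: the two values count as about the same.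

That leaves the product end of the path. The step has a reaction energy that comes to 4.2 kcal/mol between the minima at the two ends of the path, in electronic energy at B3LYP-D3(BJ)/def2-SVP in the gas phase. The path ends with a reaction energy that comes to -4.1 kcal/mol between the minima at the two ends of the path, in electronic energy at ωB97M-V/def2-TZVP//B3LYP-D3(BJ)/def2-SVP in the gas phase.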